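`CC(C)(C)/[CH:4]=[CH:5]/[CH2:3][SiH:7](C)C`

The two reactants differ in one group, the one on C4: tert-butyl in `C[SiH:7](C)[CH2:3]/[CH:5]=[CH:4]/C(C)(C)C` and 4-chlorophenyl in `C[SiH:7](C)[CH2:3]/[CH:5]=[CH:4]/c1ccc(Cl)cc1`. Nothing else differs. Si7 carries two methyl groups and one hydrogen and is bonded to C3, C3 is bonded to C5, and C5 is joined by a double bond to C4. In the step `CC(C)(C)/[CH:4]=[CH:5]/[CH2:3][SiH:7](C)C>>CC(C)(C)[C@H:4]([SiH:7](C)C)[CH:5]=[CH2:3]`, and in its 4-chlorophenyl counterpart `C[SiH:7](C)[CH2:3]/[CH:5]=[CH:4]/c1ccc(Cl)cc1>>C[SiH:7](C)[C@@H:4](c1ccc(Cl)cc1)[CH:5]=[CH2:3]`, silicon travels from one end of this three-carbon chain to the other. Si7-C4 forms and Si7-C3 breaks in the same step, while C3-C5 rises to a double bond and C5-C4 drops to a single bond. The varied group stands directly on C4, an atom that gains a bond, and C5 separates it from C3, the atom that loses one.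

What does the exchange of this group do to the height of the barrier? Does it touch the new bond at C4, the old bond at C3, or both? How evenly do the two bonds change, and where does the step end?

Energies are given in electronic energy at ωB97M-V/def2-TZVP//B3LYP-D3(BJ)/def2-SVP in the gas phase, unless something else is named, and a barrier is counted from the reactant at its lowest located minimum. In the calculation, from the tert-butyl member to the 4-chlorophenyl member the barrier in electronic energy above the reactant at its lowest located minimum at ωB97M-V/def2-TZVP//B3LYP-D3(BJ)/def2-SVP in the gas phase goes down by 2.1 kcal/mol, from 49.9 kcal/mol to 47.8 kcal/mol.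

The two transition states come next, taken one bond at a time. The bond orders are of Wiberg's kind, in the IAO basis, at B3LYP-D3(BJ)/def2-SVP. The inquiry begins at the atom that carries the varied group, with the new bond Si7-C4. The two members are about the same in the mean share of their change in bond order that the two forming and breaking bonds have made and the share of its change in bond order that Si7-C4 has made, all at the transition state.

Then comes the bond at the other end of the chain, Si7-C3. For this bond, the share of its change in bond order that Si7-C3 has made at the transition state of the tert-butyl member, 74%, is smaller than that at the transition state of the 4-chlorophenyl member, 82%. Which of the two bonds has come further in each member? At the transition state of the tert-butyl member, Si7-C3 is further along than Si7-C4, and at the transition state of the 4-chlorophenyl member, Si7-C3 is further along than Si7-C4.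

How evenly do the two bonds change within one transition state? The synchronicity at the transition state of the tert-butyl member, 0.56, is larger than that at the transition state of the 4-chlorophenyl member, 0.47. And where on the path does each transition state stand? The transition state is central in both members.

Each step ends at a product with Si7 on C4 and a double bond between C3 and C5 at the end of the chain: `C=C[C@@H]([SiH](C)C)C(C)(C)C` and `C=C[C@H](c1ccc(Cl)cc1)[SiH](C)C`. As computed, the reaction energy in electronic energy between the separate, relaxed molecules of the two sides at ωB97M-V/def2-TZVP//B3LYP-D3(BJ)/def2-SVP in the gas phase for the tert-butyl member, 4.0 kcal/mol, and that for the 4-chlorophenyl member, 3.7 kcal/mol, are about the same.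

How far does the difference in barrier hang on the method? The barrier in electronic energy above the reactant at its lowest located minimum at B3LYP-D3(BJ)/def2-SVP in the gas phase for the 4-chlorophenyl member, 48.2 kcal/mol, is lower than that for the tert-butyl member, 52.1 kcal/mol.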